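Which bonds change in `COC(=O)C[C:8](=[CH2:9])[CH2:7][B-:3](F)(F)[N+:1](C)=[CH2:6]>>COC(=O)C[C:8]([CH2:9][CH2:6][N:1](C)[B:3](F)F)=[CH2:7]`, and what can be said of the barrier of this step?

The bond to be made is C9-C6, and the bond to be broken is C7-B3. The step drawn here, read from left to right, is a transfer of the allyl group from boron to the imine carbon within the adduct of an allylborane with an imine, over a ring of six, giving an aminoborane. In the reactant, B3 carries the formal negative charge and N1 the formal positive charge. B3 bears two fluorine atoms, N1 and the methylene carbon C7. N1 bears a methyl group and is doubly bonded to the methylene end C6. C7 is attached to C8, which is doubly bonded to the terminal methylene C9 and also bears a methylene group carrying the methyl ester group. C9-C8 drops to a single bond, C8-C7 rises to a double bond, and N1-C6 drops to a single bond. At the saddle point the reacting atoms form a ring of six in a chair shape. The product has no formal charges: C9 and C6 are now two linked methylene groups between C8 and N1, C7 is a terminal methylene on C8, and B3 bears two fluorine atoms and N1.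

Counted from the reactant at its lowest located minimum: electronic energies, gas phase, geometries from B3LYP-D3(BJ)/def2-SVP throughout. This step's barrier is 6.6 kcal/mol at B3LYP-D3(BJ)/def2-SVP and 8.1 kcal/mol at B3LYP-D3(BJ)/def2-TZVP: it moves by +1.5 kcal/mol. The median move among 192 steps of its class computed alike is +1.4 kcal/mol; eight of ten are found in the span from +1.0 kcal/mol to +1.9 kcal/mol: this step lies inside that span. What carries over to a next step computed alike is the barrier at B3LYP-D3(BJ)/def2-SVP plus the class's median, with an allowance of 0.5 kcal/mol, as an estimate of the barrier at B3LYP-D3(BJ)/def2-TZVP: of the steps counted, eight of ten or more bear that out. Left as it stands, this step's 6.6 kcal/mol at B3LYP-D3(BJ)/def2-SVP lies 1.5 kcal/mol from its barrier at B3LYP-D3(BJ)/def2-TZVP; after the median is added the sum, 8.0 kcal/mol, stands 0.1 kcal/mol away, within the allowance. This step is itself among the 192 steps counted.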